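Start with what sits at the reacting atoms in `[CH:1]#[N+:9][S-:3].C[C:5]1=[CH:8]CCC1=O>>C[C@@:5]12C(=O)CC[C@@H:8]1[S:3][N:9]=[CH:1]2`. The step drawn here, read from left to right, is a 1,3-dipolar cycloaddition of a nitrile sulfide to an alkene.

The nitrile sulfide is the bare parent. C1 carries one hydrogen and is triply bonded to N9. N9 has the formal plus charge, and S3, bonded to N9, has the formal minus charge and carries no further group. The alkene partner is a cyclopentenone, a five-membered carbocycle with one ketone, and its double bond is C5-C8. C5 carries a methyl group, has no hydrogen and is bonded directly to the ketone carbon. C8 carries one hydrogen and is bonded to a ring methylene. The two alkene carbons therefore have different surroundings as drawn: the ketone and the methyl group both stand at C5.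

Two bonds form. C1-C5 is the new bond between the carbon end of the nitrile sulfide and the methyl-bearing alkene carbon. S3-C8 closes between the sulfur end and the alkene carbon that bears hydrogen. C5-C8 drops to a single bond. C1-N9, triple as drawn on the left, is a double bond as drawn on the right. The bond between N9 and S3 stays in place, and the drawn product has no formal charges.

New in the product is a five-membered ring of C1, N9, S3, C8 and C5, fused to the cyclopentanone along C5-C8. C5 is now a quaternary stereocentre, and C8 is a stereocentre bearing sulfur and its hydrogen.

Gas phase, electronic energies, barriers from the separated molecules; the geometries come from B3LYP-D3(BJ)/def2-SVP. This step's barrier is 8.8 kcal/mol at M06-2X/def2-TZVP and 7.5 kcal/mol at ωB97M-V/def2-TZVP: it moves by -1.3 kcal/mol. Its class, 453 steps computed alike, has a median of -1.4 kcal/mol for that change, with eight of ten from -2.0 kcal/mol to -0.9 kcal/mol: this step lies inside that span. In eight of ten or more of these steps the class's median, added to the barrier at M06-2X/def2-TZVP, gave the barrier at ωB97M-V/def2-TZVP to within 0.6 kcal/mol: on a next step of the class computed alike allow for that much. Held against this step: the sum, 7.4 kcal/mol, lies 0.1 kcal/mol from the barrier at ωB97M-V/def2-TZVP, 7.5 kcal/mol: inside the allowance.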